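The bonds that have to be broken in `O=[S:4]1(=O)[CH2:10][CH:9]=[CH:5][CH:7]=[C:8](C(F)(F)F)[CH2:3]1>>O=[S:4]=O.FC(F)(F)[C:8](/[CH:7]=[CH:5]\[CH:9]=[CH2:10])=[CH2:3]` are C10-S4 and C3-S4, and what has to be made is a new arrangement of double bonds along the carbons between them. The step drawn here, read from left to right, is a cheletropic loss of sulfur dioxide from a 2,7-dihydrothiepine 1,1-dioxide to a hexa-1,3,5-triene whose middle double bond is cis along the chain. The reactant is a seven-membered ring closed by a single sulfur, S4, which carries two oxygens and is joined to the methylene carbons C10 and C3. From C10 the carbon chain runs through C9, C5, C7 and C8 to C3, with double bonds drawn between C9 and C5 and between C7 and C8. C8 bears the trifluoromethyl group, while C9, C5 and C7 bear one hydrogen each. The two methylene carbons therefore have different neighbours: C3 is attached to the substituted carbon C8, and C10 to C9. C10-S4 and C3-S4 break. C10-C9, C5-C7 and C8-C3 each rise to a double bond. C9-C5 drops to a single bond, and C7-C8 drops to a single bond. In `[CH2:10]=[CH:9]/[CH:5]=[CH:7]\[C:8](=[CH2:3])C(F)(F)F` the ring is gone and C10 and C3 are terminal methylene carbons, while S4 stands in `O=S=O`, bonded to its two oxygens alone. Counted from the reactant at its lowest located minimum: electronic energies, gas phase, geometries from B3LYP-D3(BJ)/def2-SVP throughout. This step's barrier is 20.7 kcal/mol at B3LYP-D3(BJ)/def2-SVP and 25.8 kcal/mol at B3LYP-D3(BJ)/def2-TZVP: it moves by +5.1 kcal/mol. For that change the class's median is +4.9 kcal/mol over 109 steps computed alike; eight of ten lie between +4.3 kcal/mol and +5.3 kcal/mol; this step lies inside that span. The barrier at B3LYP-D3(BJ)/def2-TZVP of a next step computed alike is estimated by its barrier at B3LYP-D3(BJ)/def2-SVP with the class's median added, give or take 0.6 kcal/mol: in the class itself that held for eight of ten or more of the steps. If nothing is added, this step's barrier at B3LYP-D3(BJ)/def2-SVP is 5.1 kcal/mol off the one at B3LYP-D3(BJ)/def2-TZVP; the class's median added gives a sum of 25.6 kcal/mol, 0.2 kcal/mol away: within the allowance. This step is itself among the 109 steps counted. With the geometries unchanged, a better level, ωB97M-V/def2-TZVP, gives this step a barrier of 37.5 kcal/mol.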